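Two carbon-carbon bonds have to be made between `C=C/[CH:2]=[N+:5](\C)[CH2-:9]` and `CS[C:8]#[CH:1]`, and no bond is drawn as breaking outright. In the drawing, C2 carries the vinyl group, C9 is a methylene end with a formal negative charge, and N5 stands between them with its methyl group and a formal positive charge. C8 carries the methylthio group and C1 carries a hydrogen. Whichever way the new bonds are paired, C2-N5 drops to a single bond, and the triple bond between C1 and C8 ends as a double bond. The charges are gone from the drawn product, and C2, N5, C9, C1 and C8 make up a five-membered ring.

The fork lies in the pairing. C2 can bond to C8 while C9 bonds to C1, which is the substituted carbon at substituted carbon path: `C=C/[CH:2]=[N+:5](\C)[CH2-:9].CS[C:8]#[CH:1]>>C=C[C@@H:2]1[N:5](C)[CH2:9][CH:1]=[C:8]1SC`. Or C2 can bond to C1 while C9 bonds to C8, which is the substituted carbon at unsubstituted carbon path: `C=C/[CH:2]=[N+:5](\C)[CH2-:9].CS[C:8]#[CH:1]>>C=C[C@H:2]1[N:5](C)[CH2:9][C:8](SC)=[CH:1]1`. The drawn products are `C=C[C@H:2]1[C:8](SC)=[CH:1][CH2:9][N:5]1C` and `C=C[C@@H:2]1[CH:1]=[C:8](SC)[CH2:9][N:5]1C`. The methylthio group stands next to C2 in the one ring and next to the methylene carbon C9 in the other.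

What has to be known? Do the two new bonds of each path form evenly at the transition state? What barrier does each path have from the same starting pair? Do the two products differ in energy?

Take the substituted carbon at substituted carbon path. The reacting atoms at its transition state form a ring of five atoms. How long are the new bonds there? The optimised saddle point has 2.75 Å for C2-C8 and 2.40 Å for C9-C1 at the transition state of the substituted carbon at substituted carbon path. Length is one measure and bond order is another, and the bond orders are of Wiberg's kind, in the IAO basis, at B3LYP-D3(BJ)/def2-SVP. How far has each bond come by that second measure? C2-C8 stands at 10% of its change in bond order at the transition state of the substituted carbon at substituted carbon path, and C9-C1 stands at 18% of its change in bond order.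

The same questions go to the substituted carbon at unsubstituted carbon path, where C2 and C9 have exchanged partners and the reacting atoms again form a ring of five atoms. Here the saddle point has 2.43 Å for C2-C1 and 2.49 Å for C9-C8 at the transition state of the substituted carbon at unsubstituted carbon path. In bond order, C2-C1 stands at 18% of its change in bond order, and C9-C8 stands at 17% of its change in bond order.

Energies come next. Read every energy as electronic energy at ωB97M-V/def2-TZVP on geometries from B3LYP-D3(BJ)/def2-SVP in the gas phase unless the sentence names something else, and every barrier as measured from the separated molecules. With both paths starting from the same pair, their barriers can be set side by side: the barrier in electronic energy above the separated molecules at ωB97M-V/def2-TZVP//B3LYP-D3(BJ)/def2-SVP in the gas phase on the substituted carbon at unsubstituted carbon path, -3.6 kcal/mol, and that on the substituted carbon at substituted carbon path, -2.8 kcal/mol, are about the same. How wide is the gap? The barrier in electronic energy above the separated molecules at ωB97M-V/def2-TZVP//B3LYP-D3(BJ)/def2-SVP in the gas phase of the substituted carbon at substituted carbon path and that of the substituted carbon at unsubstituted carbon path lie 0.8 kcal/mol apart, which counts as about the same. Does that gap separate the two pairings? The substituted carbon at unsubstituted carbon path and the substituted carbon at substituted carbon path lie too close to name a winner.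

That leaves the transition states themselves. Where do they stand on the way from the starting pair to the ring? The transition state is early in both paths. Does either pair of new bonds form unevenly? C2-C1 and C9-C8 are about equally far along at the transition state of the substituted carbon at unsubstituted carbon path, and in the lengths, C9-C8 at the transition state of the substituted carbon at unsubstituted carbon path, 2.49 Å, is longer than C2-C1, 2.43 Å. For the rival pairing, the lengths read differently: C9-C1 at the transition state of the substituted carbon at substituted carbon path, 2.40 Å, is shorter than C2-C8, 2.75 Å.

Do the two products differ in energy? The reaction energy in electronic energy between the separate, relaxed molecules of the two sides at ωB97M-V/def2-TZVP//B3LYP-D3(BJ)/def2-SVP in the gas phase on the substituted carbon at unsubstituted carbon path, -85.9 kcal/mol, and that on the substituted carbon at substituted carbon path, -85.9 kcal/mol, are about the same. One check remains, on the method that made the geometries: the barrier in electronic energy above the separated molecules at B3LYP-D3(BJ)/def2-SVP in the gas phase on the substituted carbon at unsubstituted carbon path, -5.3 kcal/mol, and that on the substituted carbon at substituted carbon path, -5.1 kcal/mol, are about the same.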